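Methyl groups sit on two of the three nitrogens of the azimine, and an acyl group sits on the third: `C/[N:1]=[N+:4](\C)[N-:2]C(=O)CC#N.N#CC[C:5]#[CH:6]>>C[N:1]1[N:4](C)[N:2](C(=O)CC#N)[CH:6]=[C:5]1CC#N`. As drawn, from left to right, this step is a 1,3-dipolar cycloaddition of an azimine to an alkyne.

The azimine is an open chain of three nitrogens. N1 carries a methyl group and is drawn with a double bond to N4. N4, the middle nitrogen, carries the second methyl group and the formal positive charge. N2, at the other end of the chain, is joined to N4 by a single bond and carries the formal negative charge. Its substituent is a cyanoacetyl group: a carbonyl carbon bonded directly to N2, then a methylene, then a cyano group. The alkyne is a small terminal one. C6 is the end carbon and carries a hydrogen. C5 is the inner carbon and carries a cyanomethyl group, a methylene with a cyano group on it. The carbonyl group and both cyano groups stand outside the bond changes as drawn.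

The two end nitrogens of the azimine add across the alkyne. N1-C5 forms, joining the methyl-bearing nitrogen to the substituted alkyne carbon. N2-C6 forms, joining the acyl-bearing nitrogen to the carbon with the hydrogen. N1-N4 drops to a single bond, and C5-C6 drops to a double bond. New in the product is an uncharged five-membered ring of three nitrogens and two carbons, with every substituent kept on its atom and the hydrogen still on C6.

Barriers from the separated molecules, in electronic energy, in the gas phase, on geometries optimised at B3LYP-D3(BJ)/def2-SVP. Between M06-2X/def2-TZVP and ωB97M-V/def2-TZVP this step's barrier moves by -0.8 kcal/mol: from 11.0 kcal/mol to 10.2 kcal/mol. For that change the class's median is -0.9 kcal/mol over 255 steps computed alike; eight of ten lie between -1.7 kcal/mol and -0.2 kcal/mol; this step lies inside that span. What to allow for on a next step of this class computed alike: 0.8 kcal/mol around the barrier at M06-2X/def2-TZVP with the class's median added, as in eight of ten or more of these steps. Tried on this step: 10.1 kcal/mol expected, 10.2 kcal/mol found at ωB97M-V/def2-TZVP: off by 0.1 kcal/mol, inside the allowance.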